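Let us read the groups off the board, colleagues: `CO[C:5](=[CH2:8])/[CH:7]=[CH:1]/OC(C)=O.CC(=O)[C:6]#[CH:3]>>CO[C:5]1=[CH:7][C@H:1](OC(C)=O)[C:6](C(C)=O)=[CH:3][CH2:8]1`. On the left we have a chain of four carbons, C8, C5, C7 and C1. C5 carries a methoxy group, C1 carries an acetoxy group, and C8 is a bare methylene end. In the partner, C6 and C3 share a triple bond; C6 bears an acetyl group and C3 bears a hydrogen. C8-C3 and C1-C6 form, and a ring of six carbons closes. In the drawn product C5-C7 rises to a double bond, while C8-C5 and C7-C1 each drop to a single bond. C3-C6 is drawn there as a double bond.

As drawn, from left to right, this step is a Diels-Alder reaction with an alkyne as the dienophile.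

Turning an acyl group about its bond to the alkyne carbon can give more than one saddle point, and only one of them is given here, so its barrier is not shown to be the lowest; in a check of twelve reactions of ester and ketone alkynes (b3lyp-d3bj with def2-svp, three starts each, one group turned) two or three were found, the next about as high as the lowest on ten.

What would we make of this with structures alone? The forecaster reasoned that the methoxy and acetoxy groups would push electron density into the diene. It reasoned that the largest share would land on C8. The forecaster argued that the acetyl group would make C3 the most electron-poor site of the alkyne. To the forecaster, joining C8 to C3 would be the favourable pairing. The forecaster expected this match to bring the barrier well below that of an unsubstituted diene and alkyne. The alkyne should be a stiffer partner than an alkene, and the s-cis arrangement of the diene should cost a little.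

The forecaster reasoned that two pi bonds would be traded for two sigma bonds. It expected the change of a triple bond into a double bond and a ring to be strongly exothermic, and more so than for the alkene analogue.

Now we need energies on the board, and energies are given in electronic energy at ωB97M-V/def2-TZVP//B3LYP-D3(BJ)/def2-SVP in the gas phase and a barrier is counted from the separated molecules, unless something else is named. The calculation gives a barrier that comes to 16.8 kcal/mol above the separated molecules, in electronic energy at ωB97M-V/def2-TZVP//B3LYP-D3(BJ)/def2-SVP in the gas phase.

The blind forecast of 19.0 kcal/mol for the barrier in electronic energy above the separated molecules at ωB97M-V/def2-TZVP//B3LYP-D3(BJ)/def2-SVP in the gas phase lies 2.2 kcal/mol over the calculated value.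

Let us put the other levels of theory beside it. Keeping the structures of the saddle point and of the minima on both sides as B3LYP-D3(BJ)/def2-SVP gave them, the barrier in electronic energy above the separated molecules in the gas phase is 7.5 kcal/mol at B3LYP-D3(BJ)/def2-SVP, 16.7 kcal/mol at B3LYP/6-31G(d), 11.5 kcal/mol at B3LYP-D3(BJ)/def2-TZVP, 10.2 kcal/mol at PBE0-D3(BJ)/def2-TZVP and 16.8 kcal/mol at ωB97M-V/def2-TZVP. We can take the shifts against the geometry's own level one at a time. For the smaller basis set without the dispersion term, going from B3LYP-D3(BJ)/def2-SVP to B3LYP/6-31G(d)//B3LYP-D3(BJ)/def2-SVP, in electronic energy in the gas phase, raises the barrier, counted from the separated molecules, by 9.2 kcal/mol. Next on our list, going from B3LYP-D3(BJ)/def2-SVP to B3LYP-D3(BJ)/def2-TZVP//B3LYP-D3(BJ)/def2-SVP, in electronic energy in the gas phase, raises the barrier, counted from the separated molecules, by 4.0 kcal/mol. The third entry reads across to another functional: going from B3LYP-D3(BJ)/def2-SVP to PBE0-D3(BJ)/def2-TZVP//B3LYP-D3(BJ)/def2-SVP, in electronic energy in the gas phase, raises the barrier, counted from the separated molecules, by 2.7 kcal/mol.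

We add the continuum models at the end. With the conductor-like model, the barrier, counted from the separated molecules, rises by 1.4 kcal/mol on the way from the gas phase into a conductor-like polarizable continuum model of acetonitrile, at B3LYP-D3(BJ)/def2-SVP, in electronic energy. With the density-based model, the barrier, counted from the separated molecules, rises by 1.2 kcal/mol on the way from the gas phase into the SMD (solvation model based on density) continuum model of acetonitrile, at B3LYP-D3(BJ)/def2-SVP, in electronic energy. Turning to the second solvent, the barrier, counted from the separated molecules, moves by 0.8 kcal/mol on the way from the gas phase into a conductor-like polarizable continuum model of toluene, at B3LYP-D3(BJ)/def2-SVP, in electronic energy: the two values count as about the same. Its partner entry is this: the barrier, counted from the separated molecules, rises by 1.1 kcal/mol on the way from the gas phase into the SMD (solvation model based on density) continuum model of toluene, at B3LYP-D3(BJ)/def2-SVP, in electronic energy.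

Where does the step lead us? We find a reaction energy that comes to -67.9 kcal/mol between the minima at the two ends of the path, in electronic energy at ωB97M-V/def2-TZVP//B3LYP-D3(BJ)/def2-SVP in the gas phase. We also find a reaction energy that comes to -67.8 kcal/mol between the minima at the two ends of the path, in electronic energy at B3LYP-D3(BJ)/def2-SVP in the gas phase. The separated molecules give a reaction energy that comes to -69.3 kcal/mol between the separate, relaxed molecules of the two sides, in electronic energy at ωB97M-V/def2-TZVP//B3LYP-D3(BJ)/def2-SVP in the gas phase.

The blind forecast of -46.0 kcal/mol for the reaction energy in electronic energy between the separate, relaxed molecules of the two sides at ωB97M-V/def2-TZVP//B3LYP-D3(BJ)/def2-SVP in the gas phase lies 23.3 kcal/mol over the calculated value.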